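The step under discussion, `c1coc([C:9](COC/[CH:8]=[CH:4]/[CH:5]=[CH2:2])=[CH2:6])n1>>c1coc([C@@:9]23COC[C@H:8]2[CH:4]=[CH:5][CH2:2][CH2:6]3)n1`, demands two new bonds, C2-C6 and C8-C9, and no bond in it has to be cut outright. The step drawn here, read from left to right, is an intramolecular Diels-Alder reaction.

In the reactant, `[CH2:2]=[CH:5]/[CH:4]=[CH:8]/COC[C:9](=[CH2:6])c1ncco1`, the atoms C2, C5, C4 and C8 make up a chain of alternating bonds, with C2-C5 and C4-C8 drawn double and C4-C5 drawn single. A separate double bond, C6-C9, stands at the other end of the molecule. C6 is a methylene end, and so is C2. C9 carries an oxazole ring, and it is tied back to C8 through a methylene group, the ether oxygen and a second methylene group. One new bond therefore joins two methylene ends, while the other joins the two carbons that the tether links.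

The remaining changes can be read from the drawing: C2-C5, C4-C8 and C6-C9 each drop to a single bond, and C4-C5 rises to a double bond. The product carries a six-membered carbocycle fused to a five-membered ring that holds the ether oxygen, and the oxazole ring stays as drawn. Both C8 and C9 are stereocentres in the product as drawn. At the saddle point the ring fusion is trans.

For what comes now, unless something else is named, an energy here is an electronic energy at B3LYP-D3(BJ)/def2-SVP in the gas phase, and a barrier is counted from the minimum at the reactant end of the path. Likewise, by bond order is meant the Wiberg bond order in the IAO basis, by charge the IAO charge. The atoms to watch along the path are C2 and C6, and C8 and C9.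

In the calculation, at 4% of the stretch of the path in which the bonds change the electronic energy at B3LYP-D3(BJ)/def2-SVP in the gas phase is 10.8 kcal/mol above the minimum at the reactant end of the path, with C2-C6 at 2.77 Å (bond order 0.07), C8-C9 at 2.64 Å (0.05).

Where does the transition state lie? The transition state lies at 43% of the stretch of the path in which the bonds change. Judged by how far the bond changes have come, the transition state is early. The path has a single stage.

How high does the path stand at its saddle point? The calculation gives a barrier of 18.5 kcal/mol in electronic energy above the minimum at the reactant end of the path at B3LYP-D3(BJ)/def2-SVP in the gas phase; next to it stands a barrier of 23.3 kcal/mol in electronic energy above the minimum at the reactant end of the path at ωB97M-V/def2-TZVP//B3LYP-D3(BJ)/def2-SVP in the gas phase.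

What do C2-C6 and C8-C9 look like past the transition state? On the computed path, at 74% of the stretch of the path in which the bonds change the electronic energy at B3LYP-D3(BJ)/def2-SVP in the gas phase is 1.3 kcal/mol above the minimum at the reactant end of the path, with C2-C6 at 1.78 Å (bond order 0.87), C8-C9 at 2.01 Å (0.64).

The point at 74% of that stretch is not the path's end: its energy stands 30.5 kcal/mol above the minimum at the product end of the path. For the step as a whole, the calculation arrives at a reaction energy in electronic energy between the minima at the two ends of the path at B3LYP-D3(BJ)/def2-SVP in the gas phase that comes to -29.2 kcal/mol.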